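The bonds to be made and broken, by atom label, come straight from the drawing: `CC[N+:4](=[CH2:7])[O-:3].Clc1ccc([C:8]#[CH:2])cc1>>CC[N:4]1[CH2:7][C:8](c2ccc(Cl)cc2)=[CH:2][O:3]1`. The step drawn here, read from left to right, is a 1,3-dipolar cycloaddition of a nitrone to an alkyne. C7-C8 is a new bond from the methylene carbon of the nitrone to the aryl-bearing carbon of the alkyne, O3-C2 is a new bond from the nitrone oxygen to the alkyne carbon that carries the hydrogen, and no bond breaks as drawn. In the nitrone `[CH2:7]=[N+:4]([O-:3])CC`, C7 is double-bonded to N4; N4 carries the positive charge and an ethyl group, and it is bonded to O3, which carries the negative charge. The alkyne `[CH:2]#[C:8]c1ccc(Cl)cc1` is terminal, and the benzene ring on C8 has a chlorine para to the alkyne. C7-N4 drops to a single bond. C8-C2 drops to a double bond. The product `CC[N:4]1[CH2:7][C:8](c2ccc(Cl)cc2)=[CH:2][O:3]1` has a ring of five atoms, N4, C7, C8, C2 and O3, and carries no formal charges. One level serves throughout, B3LYP-D3(BJ)/def2-SVP, and the energies are electronic; a solvent model enters by single points alone, on the geometries optimised in the gas phase; the zero of every barrier is the separated molecules. The barrier of this step is 9.4 kcal/mol in the gas phase, 12.5 kcal/mol in a conductor-like polarizable continuum model of acetonitrile; the shift with the change of medium is +3.1 kcal/mol. With 473 steps of this class counted, the median of the shifts is +3.8 kcal/mol, and +2.3 kcal/mol to +5.1 kcal/mol is the span of eight in ten; this step is one of the counted; it lies within that span. When a further step of the class is taken up, add 3.8 kcal/mol to the value in the gas phase, and the result estimates that step's barrier in the conductor-like model of acetonitrile, plus or minus 1.5 kcal/mol, the span's greatest distance from the median; the margin takes up the spread of the shift: how near a continuum model comes to a real solvent is another matter. Taking this step as the case, 9.4 kcal/mol plus 3.8 kcal/mol is 13.2 kcal/mol; the barrier computed in the conductor-like model of acetonitrile is 12.5 kcal/mol, and that leaves 0.7 kcal/mol, inside the margin; without the 3.8 kcal/mol of the rule the gap is 3.1 kcal/mol.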